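I start with the drawing: `F[c:5]1nc[cH:6][n:1][n:8]1.C[Si](C)(C)C[C:4]#[CH:2]>>C[Si](C)(C)C[c:4]1[c:5](F)nc[cH:6][cH:2]1.[N:1]#[N:8]`. Fluorine sits on C5, and C5 is bonded to N8. Hydrogen sits on C6, and C6 is bonded to N1. N1 and N8 are bonded to each other, inside a ring of six atoms with three nitrogen atoms. In the alkyne, C4 carries the trimethylsilylmethyl group. C2 is the terminal carbon and carries hydrogen. C4 and C2 are joined by a triple bond.

Now I pair the atoms. C5-C4 forms. C6-C2 forms. C5-N8 breaks. N1-C6 breaks. N1 and N8 leave as `N#N`. What remains is the ring of `C[Si](C)(C)C[c:4]1[cH:2][cH:6]cn[c:5]1F`, with one nitrogen atom in it. Fluorine stands on C5, next to that nitrogen, and the silylmethyl group stands on the neighbouring C4.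

I fix the geometry next. The saddle point and the minima on both sides were optimised at B3LYP-D3(BJ)/def2-SVP. Every other level is a single point on those geometries.

The step drawn here, read from left to right, is a Diels-Alder reaction of a triazine or pyridazine with an alkyne in which dinitrogen leaves in the same kinetic step. From the saddle point the path followed at this level leads down to the aromatic ring and dinitrogen and passes the bicyclic adduct's geometry without stopping at a minimum.

I have three questions. How high is the barrier at the geometry's own level? What is the energy of the whole step there? What does each other level give for this same saddle point?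

What follows is electronic energy at B3LYP-D3(BJ)/def2-SVP in the gas phase, with each barrier counted from the separated molecules, wherever nothing else is named. For the climb, the calculation finds a 16.6 kcal/mol barrier at B3LYP-D3(BJ)/def2-SVP in the gas phase, in electronic energy, above the separated molecules. For the whole step I have a reaction energy of -100.4 kcal/mol at B3LYP-D3(BJ)/def2-SVP in the gas phase, in electronic energy, between the separate, relaxed molecules of the two sides.

I take PBE0-D3(BJ)/def2-TZVP next. The climb comes out as an 18.5 kcal/mol barrier at PBE0-D3(BJ)/def2-TZVP//B3LYP-D3(BJ)/def2-SVP in the gas phase, in electronic energy, above the separated molecules. The whole step comes out as a reaction energy of -99.0 kcal/mol at PBE0-D3(BJ)/def2-TZVP//B3LYP-D3(BJ)/def2-SVP in the gas phase, in electronic energy, between the separate, relaxed molecules of the two sides. I write down the shift: going from B3LYP-D3(BJ)/def2-SVP to PBE0-D3(BJ)/def2-TZVP//B3LYP-D3(BJ)/def2-SVP, in electronic energy in the gas phase, raises the barrier, counted from the separated molecules, by 1.9 kcal/mol.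

I finish with ωB97X-D/6-311+G(d,p). Here the climb stands as a 23.4 kcal/mol barrier at ωB97X-D/6-311+G(d,p)//B3LYP-D3(BJ)/def2-SVP in the gas phase, in electronic energy, above the separated molecules. For the whole step I note a reaction energy of -101.3 kcal/mol at ωB97X-D/6-311+G(d,p)//B3LYP-D3(BJ)/def2-SVP in the gas phase, in electronic energy, between the separate, relaxed molecules of the two sides. I write down this shift too: going from B3LYP-D3(BJ)/def2-SVP to ωB97X-D/6-311+G(d,p)//B3LYP-D3(BJ)/def2-SVP, in electronic energy in the gas phase, raises the barrier, counted from the separated molecules, by 6.8 kcal/mol.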